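`C[C:2]#[N+:7][O-:6].CO/[CH:8]=[CH:9]/[N+](=O)[O-]`

The ring of five atoms where the bonds change runs C2, N7, O6, C8, C9 and back to C2. Three of those atoms come from one molecule, two from the other.

The three-atom part is acetonitrile oxide, `C[C:2]#[N+:7][O-:6]`. A methyl group sits on C2, C2 is triple-bonded to N7, N7 carries the formal plus charge, and O6 at the end of the chain carries the formal minus charge. The two-atom part is a nitroalkene, `CO/[CH:8]=[CH:9]/[N+](=O)[O-]`. C8 and C9 share a double bond and each has one hydrogen. The methoxy group hangs on C8 through its oxygen, the nitro group on C9 through its nitrogen, and (E) means the two groups are drawn on opposite sides of the double bond.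

What happens at the ring: two bonds form in the same step, C2-C9 and O6-C8, which ties both ends of the three-atom chain to the two alkene carbons. In that step C2-N7 drops to a double bond and C9-C8 drops to a single bond. Nothing leaves; every atom of both molecules is still there at the end.

The product is `CO[C@H:8]1[O:6][N:7]=[C:2](C)[C@@H:9]1[N+](=O)[O-]`, a neutral five-membered ring holding one oxygen and one nitrogen side by side, with the formal charges on N7 and O6 gone as drawn. The nitro group keeps its own. The methyl group is still on C2, now the ring's double-bonded carbon. The nitro group stays on C9, right next to C2. The methoxy group stays on C8, so C8 carries two oxygens, the ring's O6 and the methoxy oxygen. C8 and C9 each keep their hydrogen, and both are drawn as stereocentres in the product.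

A card of this reaction's class is counted over 40 reactions that we have computed ourselves, each with a path that joins its two ends; each is, as drawn, a 1,3-dipolar cycloaddition of a nitrile oxide to an alkene; all of them pair a nitrile oxide with an (E)-1,2-disubstituted alkene, come from parent structures in which the group on the nitrile oxide's carbon and the (E) group on the beta carbon of the nitroalkene are varied, and have 10 to 12 non-hydrogen atoms in all. The level is ωB97M-V/def2-TZVP//B3LYP-D3(BJ)/def2-SVP in the gas phase, the energies are electronic, and a barrier counts from the separated molecules. The card's median barrier is 12.3 kcal/mol, and eight of ten of its barriers lie between 8.7 kcal/mol and 15.9 kcal/mol. With each member left out in turn, the median of the others misses its barrier by 3.2 kcal/mol on the mean and comes within two kcal/mol for 22% of them. Left out in its turn, this reaction is given 12.8 kcal/mol. The calculation gives a barrier of 10.5 kcal/mol. This barrier lies inside the span in which eight of ten of the card's barriers lie. The estimate came out 2.3 kcal/mol too high, a miss smaller than the card's mean error of 3.2 kcal/mol. At the saddle point, C2-C9: between 2.09 Å and 2.25 Å in eight of ten of the card's reactions, 2.19 Å by the card's estimate, 2.19 Å in the calculation; O6-C8: between 2.24 Å and 2.38 Å in eight of ten of the card's reactions, 2.31 Å by the card's estimate, 2.24 Å in the calculation. By how far its bonds have changed, this is an early transition state.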